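On seeing the two structures, the forecaster thought of one cyclic rearrangement leading from the left side to the right side. The step as drawn is `C[S:4][O:1][C:5]1([C:6]#[C:9]C2CCC2)CCC1>>C[S@:4](=[O:1])[C:9](C1CCC1)=[C:6]=[C:5]1CCC1`.

The step drawn here, read from left to right, is a [2,3]-sigmatropic rearrangement of a propargylic sulfenate to an allenyl sulfoxide.

What can be read off the drawing? S4 carries a methyl group and O1, and O1 is bonded to C5, a carbon of a cyclobutane ring. C5 also bears the alkyne unit C6 and C9, and C9 carries a cyclobutyl group. C9-S4 forms and C5-O1 breaks, while C6-C5 and O1-S4 rise to double bonds and C9-C6 drops from a triple to a double bond. The reacting atoms S4, O1, C5, C6 and C9 form a ring of five atoms at the transition state.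

How hard should the step be? The forecaster reasoned that the tertiary character of C5 should help to loosen its bond to O1. It reasoned that the exocyclic double bond developing at C5 should assist as well, and it judged that the four-membered ring would tolerate that bond. The forecaster expected this relief at C5 to keep the barrier down.

How long should the two changing bonds be at the transition state? The forecaster pictured C5-O1 stretched past its normal length, and it pictured C9-S4 as still far from formed.

Where on the path should the saddle stand? The forecaster reasoned that the strong sulfur-oxygen bond of the product should keep the saddle from being late. It expected both partial bonds to be developed to a like degree, and it concluded that the transition state would be central.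

What motion carries the molecule over the saddle? The calculation locates a saddle point with a single imaginary frequency of 259i cm-1. C9-S4 makes up 37% of the stretching of the two forming and breaking bonds in the imaginary mode, and C5-O1 makes up 63% of the stretching of the two forming and breaking bonds in the imaginary mode.

How long is the new bond at that point? It ends at C9-S4 at 1.86 Å at the product end of the path, and the saddle point has C9-S4 at 2.36 Å at the transition state. The forecast of 2.45 Å for C9-S4 turned out 0.09 Å too long, which counts as a hit.

And the breaking bond? It starts from C5-O1 at 1.43 Å at the reactant end of the path and reaches C5-O1 at 2.00 Å at the transition state. The forecast of 2.05 Å for C5-O1 turned out 0.05 Å too long, which counts as a hit.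

How far have the bonds come in electronic terms? Charges are IAO charges and bond orders are Wiberg bond orders in the IAO basis, at B3LYP-D3(BJ)/def2-SVP. The two bonds named in the drawing appear as C9-S4 with a bond order of 0.35 at the transition state and C5-O1 with a bond order of 0.38. The remaining bonds of the ring appear as C6-C5 with a bond order of 1.41, O1-S4 with a bond order of 1.14 and C9-C6 with a bond order of 2.31. C9-S4 has covered 44% of the way to its product bond order, and C5-O1 has covered 60% of the way to its product bond order. On average the two forming and breaking bonds stand at 52% of their change in bond order, with a synchronicity of 0.85 at the transition state. The blind forecast that the transition state would be central holds: this is a central transition state.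

Where does the charge sit along the way? For the sulfur atom the calculation sets S4 with a charge of 0.32 e at the reactant end of the path beside S4 with a charge of 0.67 e at the transition state. The oxygen atom pairs O1 with a charge of -0.50 e at the reactant end of the path with O1 with a charge of -0.70 e at the transition state. The ring carbon shows C5 with a charge of 0.22 e at the reactant end of the path and C5 with a charge of 0.14 e at the transition state.

What remains is the energy. The level is PBE0-D3(BJ)/def2-TZVP//B3LYP-D3(BJ)/def2-SVP in the gas phase, the energies are given in electronic energy and a barrier is counted from the minimum at the reactant end of the path, unless something else is named. The two ends of the step are separated by a -3.3 kcal/mol reaction energy between the minima at the two ends of the path, in electronic energy at PBE0-D3(BJ)/def2-TZVP//B3LYP-D3(BJ)/def2-SVP in the gas phase.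

How high is the climb between them? The saddle point stands at an 18.5 kcal/mol barrier above the minimum at the reactant end of the path, in electronic energy at PBE0-D3(BJ)/def2-TZVP//B3LYP-D3(BJ)/def2-SVP in the gas phase. The blind forecast of 17.0 kcal/mol for the barrier in electronic energy above the minimum at the reactant end of the path at PBE0-D3(BJ)/def2-TZVP//B3LYP-D3(BJ)/def2-SVP in the gas phase turned out 1.5 kcal/mol too low, which counts as a hit. This step's reaction energy is better taken from ωB97M-V/def2-TZVP, which on the same geometries gives +2.7 kcal/mol. In electronic energy the path therefore ends above its start, not below. For steps of this kind ωB97M-V/def2-TZVP puts the barrier about 6 kcal/mol higher than PBE0-D3(BJ)/def2-TZVP does, which would make it about 24 kcal/mol for this step, though ωB97M-V may overshoot there. A path's ends need not be the lowest conformers: between the lowest located minima of the two sides, ωB97M-V/def2-TZVP gives an electronic reaction energy of +1.9 kcal/mol. By experiment this kind of rearrangement runs downhill, even where a calculation makes it uphill: in solution, propargylic sulfenates as a rule turn wholly into the allenyl sulfoxides.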